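Picture what the forecaster had on the desk: the two drawn molecules, the product, the list of bonds that change, and the question. It had no energy, no length and no bond order. You are in the same position for the next few minutes, so look at the drawings with me.

To fix the names, partner A is `[O-:1][N+:9]#[C:7]C(F)(F)F`, which bears O1, C7 and N9, and partner B is `C[C:4]1=[CH:6]CCCC1=O`, which bears C4 and C6. In partner A the atoms O1, N9 and C7 lie in a row, and C7 carries the trifluoromethyl group. In partner B the atoms C4 and C6 share the double bond of a six-membered ring; C4 bears a methyl group and sits next to the ketone carbon, while C6 bears a hydrogen. What has to happen? C7-C4 forms and O1-C6 forms, and the product is a five-membered ring fused onto the six-membered one.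

Now the reasoning from the structures alone. The forecaster reasoned that the trifluoromethyl group would pull electron density away from C7 and make partner A very reactive. It expected C4 to be the end of the double bond that could better take up such a carbon, and it expected O1 to close onto C6. Against this the forecaster thought that C4 would end up with four carbon neighbours, that the approach to it should be tight, and that part of the conjugation with the ketone would have to be given up. Weighing the two sides, the forecaster judged that the barrier should be moderate. It expected C7-C4 to be somewhat shorter than O1-C6 at the saddle point, with both still long against finished bonds. The forecaster reasoned that a reaction releasing much energy should have an early transition state.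

So much for the drawings. Where do the atoms stand at the saddle point? There the reacting atoms form a ring of five, and the optimised structure has a C7-C4 distance of 2.25 Å at the transition state. On this carbon-carbon contact, the forecast of 2.20 Å for C7-C4 came out 0.05 Å too short, which counts as a hit. The other new contact appears with an O1-C6 distance of 2.33 Å. The forecast of 2.35 Å for O1-C6 came out 0.02 Å too long, which counts as a hit.

How far have the bonds come by then? You need a convention here: the charges are IAO charges and the bond orders are of Wiberg's kind, in the IAO basis, at B3LYP-D3(BJ)/def2-SVP. By that count C7-C4 stands at 28% of its change in bond order at the transition state, and O1-C6 stands at 24% of its change in bond order. Among the bonds already present, you find C4-C6 with a bond order of 1.52 and C7-N9 with a bond order of 2.08. As to the place of the saddle point on the path, the blind forecast that the transition state would be early holds: the saddle point is early.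

What does it cost each molecule to reach this geometry? Energies need a convention as well: the level is ωB97M-V/def2-TZVP//B3LYP-D3(BJ)/def2-SVP in the gas phase and the energies are given in enthalpy, unless something else is named; a barrier is counted from the complex of the two partners. Splitting the climb into its parts, the 19.7 kcal/mol of electronic energy to distort partner A, the 5.3 kcal/mol of electronic energy to distort partner B and the electronic interaction energy of -18.9 kcal/mol between them add up to the barrier of 6.1 kcal/mol in electronic energy above the separated molecules at B3LYP-D3(BJ)/def2-SVP in the gas phase. For the far end of the path the calculation finds a reaction energy of -45.0 kcal/mol in enthalpy between the minima at the two ends of the path at ωB97M-V/def2-TZVP//B3LYP-D3(BJ)/def2-SVP in the gas phase.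

And how high is the climb itself? Computed from the complex, this step has a barrier in enthalpy above the complex of the two partners at ωB97M-V/def2-TZVP//B3LYP-D3(BJ)/def2-SVP in the gas phase that comes to 15.2 kcal/mol. For the height, the blind forecast of 13.0 kcal/mol for the barrier in enthalpy above the complex of the two partners at ωB97M-V/def2-TZVP//B3LYP-D3(BJ)/def2-SVP in the gas phase came out 2.2 kcal/mol too low.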